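What can be read off the drawings alone? In `C1C[CH:7]1[C:2]#[N:6]>>C1C[CH:7]1[N+:6]#[C-:2]` the ring carbon C7 of a cyclopropane carries the cyano group and one hydrogen. In `O[C:7]1([C:2]#[N:6])CC1>>O[C:7]1([N+:6]#[C-:2])CC1` that hydrogen is replaced by a hydroxy group, and nothing else differs. The change sits directly on C7, an atom that takes part in both bond changes. C2-C7 breaks and N6-C7 forms, and the three reacting atoms make a ring of three at the transition state.

What should the oxygen on C7 do? The forecaster pictured the cyano fragment lying sideways over C7 and holding much of the electron density. It reasoned that C7 would take on the character of a cation there. It thought that a cyclopropane carbon with only hydrogen would give such a centre little help. An oxygen lone pair on C7 was expected to donate into it, while the starting nitrile should feel the oxygen hardly at all. The hydroxy member would thus be expected to have the easier climb.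

How high are the two climbs? A convention is needed before any energy: energies are given in electronic energy at ωB97M-V/def2-TZVP//B3LYP-D3(BJ)/def2-SVP in the gas phase, unless something else is named, and a barrier is counted from the minimum at the reactant end of the path. On the order of the two barriers, the blind forecast that the hydroxy member would have the lower barrier holds: the barrier in electronic energy above the minimum at the reactant end of the path at ωB97M-V/def2-TZVP//B3LYP-D3(BJ)/def2-SVP in the gas phase for the hydroxy member, 54.9 kcal/mol, is lower than that for the hydrogen member, 61.4 kcal/mol. What the calculation gives for the difference is that the barrier in electronic energy above the minimum at the reactant end of the path at ωB97M-V/def2-TZVP//B3LYP-D3(BJ)/def2-SVP in the gas phase of the hydroxy member lies 6.5 kcal/mol below that of the hydrogen member. On its size, the blind forecast of 4.0 kcal/mol for the gap by which the hydroxy member would lie below the other, both barriers taken in electronic energy above the minimum at the reactant end of the path at ωB97M-V/def2-TZVP//B3LYP-D3(BJ)/def2-SVP in the gas phase, came out 2.5 kcal/mol too small.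

What does each saddle point look like? The bond to ask about at once is the one that C7 gives up. The calculation finds that C7-C2 at the transition state of the hydroxy member, 1.74 Å, is longer than C2-C7 at the transition state of the hydrogen member, 1.69 Å. For the bond that C7 takes on, C7-N6 at the transition state of the hydroxy member, 1.87 Å, is longer than N6-C7 at the transition state of the hydrogen member, 1.83 Å. How far has each bond changed? For that a measure is needed: the bond orders are of Wiberg's kind, in the IAO basis, at B3LYP-D3(BJ)/def2-SVP. For the breaking bond, the share of its change in bond order that C2-C7 has made at the transition state of the hydrogen member, 41%, and the share of its change in bond order that C7-C2 has made at the transition state of the hydroxy member, 45%, are about the same. For the forming bond, the share of its change in bond order that N6-C7 has made at the transition state of the hydrogen member, 40%, and the share of its change in bond order that C7-N6 has made at the transition state of the hydroxy member, 36%, are about the same. As for the place on the path, the transition state is central in both members.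

Where does the step end in each case? According to the calculation, the reaction energy in electronic energy between the minima at the two ends of the path at ωB97M-V/def2-TZVP//B3LYP-D3(BJ)/def2-SVP in the gas phase for the hydroxy member, 17.9 kcal/mol, is lower than that for the hydrogen member, 21.5 kcal/mol.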